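The bonds to be made and broken can be read from `CC(C)C/[C:6](C)=[S+:2]/[O-:1].FC(F)(F)[C:7]#[CH:4]>>CC(C)C[C@@:6]1(C)[S:2][O:1][CH:4]=[C:7]1C(F)(F)F`. C6-C7 and O1-C4 are the new bonds. C6-S2 drops to a single bond, and C7-C4 passes from the triple bond drawn to a double bond. The product carries a ring of five atoms: C6, S2, O1, C4 and C7. C6 keeps its methyl group and its branched chain, and C7 keeps the trifluoromethyl group. The step drawn here, read from left to right, is a 1,3-dipolar cycloaddition of a sulfine (a thiocarbonyl oxide) to an alkyne.

At the saddle point the reacting atoms form a ring of five atoms. This saddle point and the minima on both sides were optimised at B3LYP-D3(BJ)/def2-SVP in gas phase; every other level named below is a single point on those structures. How high is the barrier at the level of the optimisation, and where does the product lie? Barriers are counted from the separated molecules; unless something else is named they are given in electronic energy, in the gas phase, at B3LYP-D3(BJ)/def2-SVP. The calculation arrives at a barrier of 8.2 kcal/mol in electronic energy above the separated molecules at B3LYP-D3(BJ)/def2-SVP in the gas phase. For the whole step there is a reaction energy in electronic energy between the separate, relaxed molecules of the two sides at B3LYP-D3(BJ)/def2-SVP in the gas phase that comes to -67.0 kcal/mol.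

What does B3LYP-D3(BJ)/6-31G(d) make of this saddle point? On the same geometries the calculation yields a barrier of 8.0 kcal/mol in electronic energy above the separated molecules at B3LYP-D3(BJ)/6-31G(d)//B3LYP-D3(BJ)/def2-SVP in the gas phase. For the whole step it has a reaction energy in electronic energy between the separate, relaxed molecules of the two sides at B3LYP-D3(BJ)/6-31G(d)//B3LYP-D3(BJ)/def2-SVP in the gas phase that comes to -65.4 kcal/mol. Going from B3LYP-D3(BJ)/def2-SVP to B3LYP-D3(BJ)/6-31G(d)//B3LYP-D3(BJ)/def2-SVP, in electronic energy in the gas phase, moves the barrier, counted from the separated molecules, by 0.2 kcal/mol, which counts as about the same.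

Which barrier belongs to M06-2X/6-311+G(d,p)? Here the saddle point stands at a barrier of 13.4 kcal/mol in electronic energy above the separated molecules at M06-2X/6-311+G(d,p)//B3LYP-D3(BJ)/def2-SVP in the gas phase. Beside it comes a reaction energy in electronic energy between the separate, relaxed molecules of the two sides at M06-2X/6-311+G(d,p)//B3LYP-D3(BJ)/def2-SVP in the gas phase that comes to -64.6 kcal/mol. Going from B3LYP-D3(BJ)/def2-SVP to M06-2X/6-311+G(d,p)//B3LYP-D3(BJ)/def2-SVP, in electronic energy in the gas phase, raises the barrier, counted from the separated molecules, by 5.2 kcal/mol.

What does ωB97X-D/6-311+G(d,p) return for the step? On those geometries it has a barrier of 16.3 kcal/mol in electronic energy above the separated molecules at ωB97X-D/6-311+G(d,p)//B3LYP-D3(BJ)/def2-SVP in the gas phase. With this barrier goes a reaction energy in electronic energy between the separate, relaxed molecules of the two sides at ωB97X-D/6-311+G(d,p)//B3LYP-D3(BJ)/def2-SVP in the gas phase that comes to -61.4 kcal/mol. Going from B3LYP-D3(BJ)/def2-SVP to ωB97X-D/6-311+G(d,p)//B3LYP-D3(BJ)/def2-SVP, in electronic energy in the gas phase, raises the barrier, counted from the separated molecules, by 8.1 kcal/mol.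

What does ωB97M-V/def2-TZVP, the one level that remains, assign to the saddle point and the product? The computed result is a barrier of 19.1 kcal/mol in electronic energy above the separated molecules at ωB97M-V/def2-TZVP//B3LYP-D3(BJ)/def2-SVP in the gas phase. The product side then stands at a reaction energy in electronic energy between the separate, relaxed molecules of the two sides at ωB97M-V/def2-TZVP//B3LYP-D3(BJ)/def2-SVP in the gas phase that comes to -54.2 kcal/mol. Going from B3LYP-D3(BJ)/def2-SVP to ωB97M-V/def2-TZVP//B3LYP-D3(BJ)/def2-SVP, in electronic energy in the gas phase, raises the barrier, counted from the separated molecules, by 10.9 kcal/mol.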